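The question: when `[C-:7]#[N+:2][c:8]1ccccc1C[Si](C)(C)C` turns into `C[Si](C)(C)Cc1ccccc1C#N`, which bonds change, where on the path does the transition state lie, how high is it, and how do the two ends of the path compare in energy?

The reactant has a benzene ring of six carbon atoms, and two neighbouring ring positions carry substituents. The other four ring carbons carry hydrogen. One of the substituted positions is C8. It holds the isocyano group through N2. C7 is the terminal atom of that group, and N2 is its only neighbour. As drawn, N2 bears a formal positive charge, C7 bears a formal negative charge, and a triple bond joins the two. The ring carbon next to C8 carries a methylene group, and this methylene group is bonded to a silicon atom. The silicon atom has four carbon neighbours: the methylene carbon and three methyl carbons.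

In the product, C8 holds the cyano group through C7. N2 is now the terminal atom, with C7 as its only neighbour. A triple bond joins C7 and N2 here too, and the formal charges are gone. With labels on the reacting atoms, the step reads `C[Si](C)(C)Cc1cccc[c:8]1[N+:2]#[C-:7]>>C[Si](C)(C)Cc1cccc[c:8]1[C:7]#[N:2]`. Setting the two drawings side by side, C8-C7 forms and C8-N2 breaks. That makes one bond formed and one broken, both at the ring carbon C8. The silicon atom, the methylene group and the methyl groups keep their bonds as drawn.

As drawn, from left to right, this step is a rearrangement of an isocyanide to a nitrile.

Several things are open from the drawings alone. Where on the path does the transition state lie? How high is it? Does the path pass through an intermediate, or does it run as a single stretch from one end to the other? And how do the two ends compare?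

The atoms to follow are C8, C7 and N2, with the distances and bond orders that link C8 to the other two. Throughout, the bond orders are of Wiberg's kind, in the IAO basis. For the energies, what follows is electronic energy at B3LYP-D3(BJ)/def2-SVP in the gas phase wherever nothing else is named, with each barrier counted from the minimum at the reactant end of the path.

Take these three atoms at a point on the climb. 24% into the stretch of the path in which the bonds change, the electronic energy at B3LYP-D3(BJ)/def2-SVP in the gas phase stands at 32.3 kcal/mol above the minimum at the reactant end of the path; C8-C7 is 2.06 Å long (bond order 0.18), C8-N2 is 1.49 Å long (0.85).

The next place to look is the top of the climb, with the same three atoms in view. How do the two distances at C8 stand there? 65% into that stretch the energy stands at 42.4 kcal/mol; C8-C7 is 1.63 Å long (bond order 0.71), C8-N2 is 1.81 Å long (0.43). At 65% of that stretch the path is not yet at its end: the energy there lies 61.8 kcal/mol above the minimum at the product end of the path. The calculation gives a reaction energy of -19.4 kcal/mol in electronic energy between the minima at the two ends of the path at B3LYP-D3(BJ)/def2-SVP in the gas phase.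

Where on the path does the transition state lie? The transition state lies at 65% of the stretch of the path in which the bonds change, and judged by how far the bond changes have come, the transition state is late.

How high is that top? The climb comes out as a barrier of 42.4 kcal/mol in electronic energy above the minimum at the reactant end of the path at B3LYP-D3(BJ)/def2-SVP in the gas phase, with a barrier of 37.6 kcal/mol in electronic energy above the minimum at the reactant end of the path at ωB97M-V/def2-TZVP//B3LYP-D3(BJ)/def2-SVP in the gas phase beside it.

Is there an intermediate on the way? The path runs in one stage.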